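`C[Si](C)(C)CCC[S@H+:7][SiH2-:1]`

Look at Si1-H7 and S7-H7 in `C[Si](C)(C)CCC[S@H+:7][SiH2-:1]>>C[Si](C)(C)CCC[S:7][SiH3:1]`: which of these two bonds has to be made, and which has to be broken? As drawn, from left to right, this step is a shift of a hydrogen from sulfur to silicon in the Lewis adduct of a silylene with a single thiol molecule, the second half of the insertion into the S-H bond, computed in the gas phase. Si1-H7 is the new bond on the product side, and S7-H7 is gone. What is the molecule on the left? S7 bears a formal positive charge and has three partners: H7, Si1 and the end carbon of a chain of three methylene groups. Si1 bears a formal negative charge and two hydrogens. The far end of the chain carries a silicon with three methyl groups. And the molecule on the right? It is neutral: S7 has two partners, Si1 and the chain carbon, and Si1 carries three hydrogens, the former H7 among them.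

Electronic energies in the gas phase are used throughout; reaction energies are differences between the reactant and the product, each at its lowest located minimum; both levels are run on one set of geometries, from B3LYP-D3(BJ)/def2-SVP. From B3LYP-D3(BJ)/def2-SVP to ωB97M-V/def2-TZVP this step's reaction energy goes from -43.3 kcal/mol to -44.3 kcal/mol, a shift of -1.0 kcal/mol. In this class, with 141 steps counted, the same change of level shifts the reaction energy by -1.7 kcal/mol in the median, by -2.5 kcal/mol to -0.9 kcal/mol in eight of ten; among those counted, this step lies inside that span. With a further step of this class in hand, the estimate of the reaction energy at ωB97M-V/def2-TZVP is the value at B3LYP-D3(BJ)/def2-SVP less 1.7 kcal/mol, with a margin of 0.8 kcal/mol, that span's farthest reach from its median; such a margin covers the move from one level to the other and says nothing of the error left at the second. On this step: -43.3 kcal/mol less 1.7 kcal/mol gives -45.0 kcal/mol, where ωB97M-V/def2-TZVP gives -44.3 kcal/mol; the difference, 0.7 kcal/mol, is inside the margin; the rule aside, 1.0 kcal/mol separates the value at B3LYP-D3(BJ)/def2-SVP from the value at ωB97M-V/def2-TZVP.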